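Let me start from the one structure both paths leave: `CCO[C:6]1=[CH:3][C@@H:7]2O[C@H:9]1[CH:8]=[CH:4]2`. I read the skeleton atom by atom. C7 and C9 are the bridgeheads, and a single oxygen joins them. Two carbon bridges also run between C7 and C9. One bridge is C3 and C6, a double bond with the ethoxy group on C6. The other bridge is C4 and C8, a double bond with only hydrogens on it. Both paths keep the oxygen bridge. Both paths cut two carbon-carbon bonds at the bridgeheads. Both paths end with a furan ring in one molecule and a triple bond in the other. The fork comes down to one choice: which carbon bridge leaves?

I write out path 1: `CCO[C:6]1=[CH:3][C@@H:7]2O[C@H:9]1[CH:8]=[CH:4]2>>CCO[c:6]1[cH:3][cH:7]o[cH:9]1.[CH:4]#[CH:8]`. Here C7-C4 breaks and C9-C8 breaks. In this path C8-C4 gains triple-bond character. The departing bridge is `C#C`, and the ring that stays is `CCO[c:6]1[cH:3][cH:7]o[cH:9]1`. I trace that ring: the oxygen, C7, C3, C6, C9. The ethoxy group stays on the ring here.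

Now path 2: `CCO[C:6]1=[CH:3][C@@H:7]2O[C@H:9]1[CH:8]=[CH:4]2>>CCO[C:6]#[CH:3].o1[cH:7][cH:4][cH:8][cH:9]1`. Here C7-C3 breaks and C9-C6 breaks. In this path C6-C3 gains triple-bond character. The departing bridge takes the ethoxy group with it, as `C#COCC`, and the ring that stays is `[cH:8]1[cH:4][cH:7]o[cH:9]1`. I trace that ring too: the oxygen, C7, C4, C8, C9. The ethoxy group ends on the triple bond here.

I have the fork. Three things are open. How far has each pair of bonds stretched at its saddle point? How high does each barrier stand above the shared reactant? Where do the two saddle points differ?

Before I read any saddle point I fix one convention: charges are IAO charges and bond orders are Wiberg bond orders in the IAO basis, at B3LYP-D3(BJ)/def2-SVP.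

I take path 1 and look at its two departing bonds. C7-C4 at the transition state of path 1, 2.21 Å, is longer than C9-C8, 2.15 Å. How far has each of the two come? C7-C4 and C9-C8 are about equally far along at the transition state of path 1.

I turn to path 2 and its own pair of departing bonds. C9-C6 at the transition state of path 2, 2.07 Å, is shorter than C7-C3, 2.28 Å. I leave that pair at those two lengths and move on.

Where do the saddle points stand along their paths? The transition state is late in both paths.

Now the heights, and I state the convention once: energies are given in electronic energy at ωB97M-V/def2-TZVP//B3LYP-D3(BJ)/def2-SVP in the gas phase, unless something else is named, and a barrier is counted from the reactant at its lowest located minimum. Both paths start from the same structure, and I set their barriers side by side: going from path 1 to path 2 raises the barrier in electronic energy above the reactant at its lowest located minimum at ωB97M-V/def2-TZVP//B3LYP-D3(BJ)/def2-SVP in the gas phase by 3.5 kcal/mol, from 45.0 kcal/mol to 48.5 kcal/mol. That brings me to the verdict: path 1 is favoured over path 2, of the paths computed.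

What sets the two saddle points apart? I begin at the bridgeheads, shared by both paths. The charge on C7 at the transition state of path 1, 0.06 e, and that at the transition state of path 2, 0.06 e, are about the same. Next comes the other bridgehead. The charge on C9 at the transition state of path 2, 0.05 e, is more positive than that at the transition state of path 1, 0.02 e.

The departing bridges are the part that differs in what they carry. In path 1 the two carbons of the departing bridge show a charge of -0.22 e on C8 at the transition state of path 1 and a charge of -0.24 e on C4. In path 2 the departing bridge holds the ethoxy group, and its two carbons show a charge of 0.13 e on C6 at the transition state of path 2 and a charge of -0.36 e on C3.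

What about the two sides of each reaction, with every molecule apart and relaxed? The reaction energy in electronic energy between the separate, relaxed molecules of the two sides at ωB97M-V/def2-TZVP//B3LYP-D3(BJ)/def2-SVP in the gas phase on path 1, 20.1 kcal/mol, is lower than that on path 2, 23.3 kcal/mol.

One last comparison of the two saddle points remains: the barrier in electronic energy above the reactant at its lowest located minimum at B3LYP-D3(BJ)/def2-SVP in the gas phase on path 1, 39.5 kcal/mol, is lower than that on path 2, 42.5 kcal/mol.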